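Look at what sits on the ring in this reaction: `C[Si](C)(C)[C:1]1=[C:4](C)[CH2:5][N:6]=[N:2][CH2:3]1>>C[Si](C)(C)[C:1]([C:4](C)=[CH2:5])=[CH2:3].[N:2]#[N:6]`. C1 carries a trimethylsilyl group, C4 carries a methyl group, and these two carbons share the ring's carbon-carbon double bond. Beside them stand two methylene carbons, C3 bonded to C1 and C5 bonded to C4. What else do C3 and C5 bear? Each has one nitrogen as its remaining neighbour: C3 is bonded to N2 and C5 to N6. Count round the ring and you pass C1, C4, C5, N6, N2 and C3, six atoms, with two double bonds, C1-C4 and N6-N2. As drawn, from left to right, this step is a retro-Diels-Alder loss of dinitrogen from a 3,6-dihydropyridazine to a diene.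

Which bonds must break? Look at the ties between carbon and nitrogen: C3-N2 breaks and C5-N6 breaks, and the ring opens at both places. That frees the two nitrogens as one small molecule, `[N:2]#[N:6]`, in which N6-N2 rises to a triple bond. What happens to the four ring carbons? They stay a chain, C3, C1, C4, C5, and every carbon-carbon link of that chain already stands in the ring. C3-C1 rises to a double bond, C4-C5 rises to a double bond, and C1-C4 drops to a single bond. You now have `[CH2:5]=[C:4](C)[C:1](=[CH2:3])[Si](C)(C)C`, where C3 and C5 are methylene ends of the two new double bonds, C1 still bears the trimethylsilyl group and C4 still bears the methyl group.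

Both barriers are electronic energies in the gas phase, counted from the reactant at its lowest located minimum, on geometries from B3LYP-D3(BJ)/def2-SVP. This step's barrier reads 12.1 kcal/mol at B3LYP-D3(BJ)/def2-SVP and 15.2 kcal/mol at ωB97M-V/def2-TZVP, a move by +3.1 kcal/mol. Of its class 326 steps are computed alike: for them that move has a median of +3.3 kcal/mol, and eight of ten lie between +2.5 kcal/mol and +4.4 kcal/mol: this step lies inside that span. The barrier at B3LYP-D3(BJ)/def2-SVP with the class's median added came within 1.1 kcal/mol of the barrier at ωB97M-V/def2-TZVP in eight of ten or more of these steps: allow for as much on a next step of the class. For this step the sum is 15.4 kcal/mol and the barrier at ωB97M-V/def2-TZVP 15.2 kcal/mol: 0.2 kcal/mol apart, within the allowance.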